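Which bonds change when ethanimine and formamide combine, and what barrier does that step carry?

Start with the groups on the reacting atoms in `[H]/[N:6]=[CH:4]/C.N[CH:2]=[O:7]>>C[CH:4]1[O:7][CH:2](N)[NH:6]1`: a methyl group stands on C4 and an amino group stands on C2. A carbon-nitrogen bond forms, a carbon-oxygen bond forms, a carbon-nitrogen double bond becomes a single bond and a carbon-oxygen double bond becomes a single bond: this step and the other members of its class, steps that start from two molecules, taken from a public data set and computed anew, share this pattern of bonds. The class takes in which changing bonds share an atom and leaves out all else in a structure; in size the members go up to 9 non-hydrogen atoms.

Now take the two molecules in turn. One is ethanimine: C4 carries the methyl group and one hydrogen and is double-bonded to N6, and N6 carries one hydrogen. The other is formamide: C2 carries the amino group and one hydrogen and is double-bonded to O7. The new connections run between the two molecules. N6-C2 forms between the imine nitrogen and the amide carbon, and C4-O7 forms between the amide oxygen and the imine carbon. C2-O7 drops to a single bond, and C4-N6 drops to a single bond. At the saddle point the reacting atoms C2, O7, C4 and N6 form a ring of four atoms.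

The product holds a new four-membered ring, with oxygen and nitrogen opposite each other. In it, C2 bears the amino group, one hydrogen, O7 and N6, while C4 bears the methyl group, one hydrogen, O7 and N6.

Measured from the separated molecules, the two barriers share one level, B3LYP-D3(BJ)/def2-SVP in the gas phase, which also gave geometries and harmonic frequencies; in this class two molecules meet at the saddle point. Vibrations keep half a quantum each even at absolute zero: the zero-point energy; its change on the way to the saddle point goes into the barrier. A correction of +1.9 kcal/mol leads from this step's barrier of 44.4 kcal/mol in electronic energy to 46.3 kcal/mol with zero-point energy. 46 of this class's steps give a median correction of +1.6 kcal/mol; their middle four fifths span +0.9 kcal/mol to +2.3 kcal/mol; the step told here lies inside that range. An estimate for a further step of the class: its electronic barrier and 1.6 kcal/mol on top, give or take 0.7 kcal/mol; at least four counted steps in five bear that out. Checked on this step itself: 46.0 kcal/mol from the rule, 46.3 kcal/mol from the calculation, a distance of 0.3 kcal/mol, inside the margin.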